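The forecaster had before it only the two drawn structures, the list of bonds that change, and the question asked; no energy, no geometry and no bond order of the calculation was available to it. The reactant is `N[C:9](=O)[N+:6](=[CH2:1])/[C:5]([O-:3])=[CH:4]/N`, the product `N[C:9](=O)[CH:4](N)[C:5](=[O:3])[N:6]=[CH2:1]`. As drawn, the reactant carries a formal positive charge on N6 and a formal negative charge on O3. N6 is bonded to the methylene carbon C1, to the carbonyl carbon C9 of a carbamoyl group, and to C5. C5 bears O3 and is drawn with a double bond to C4, and C4 carries an amino group. In the product no formal charges remain. The carbamoyl group has moved: C9-N6 breaks and C4-C9 forms, while C4-C5 drops to a single bond and C5-O3 rises to a double bond.

From this picture the forecaster reasoned, probably mistakenly, that the amino group would push electron density toward C4 (that group enriches the far carbon, C5, and it is O3 that enriches C4). It reasoned that a carbonyl carbon attached to a cationic nitrogen should be a stronger electrophile than that of an ordinary amide. The forecaster argued that N6 should leave readily, since its departure would turn the charged nitrogen into that of a neutral imine. The forecaster concluded that the cancelling of the two formal charges should make the step strongly energy-releasing. The barrier was expected to stay moderate, because the forecaster thought the cancelling of charge and the activated electrophile would outweigh the cost of a cyclic arrangement of C9, N6, C5 and C4. The forecaster inferred that so large a release of energy should place the transition state close to the reactant. It therefore expected the carbon-nitrogen bond to be stretched only slightly and the new carbon-carbon contact to be still long.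

The geometry of the saddle point is the natural place to begin. For the bond being made, the optimised structure has a C4-C9 distance of 2.36 Å at the transition state, to be set beside a C4-C9 distance of 1.55 Å at the product end of the path. The blind forecast of 2.10 Å for C4-C9 at the transition state was 0.26 Å too short. The departing bond starts from a C9-N6 distance of 1.45 Å at the reactant end of the path, and the saddle point shows a C9-N6 distance of 1.89 Å at the transition state. On this second distance, the forecast of 1.58 Å for C9-N6 was 0.31 Å too short.

How far each bond has come is a matter of bond orders, and a convention is needed here: bond orders are Wiberg bond orders in the IAO basis and charges are IAO charges, at B3LYP-D3(BJ)/def2-SVP. The saddle point carries a bond order of 0.19 for C4-C9 at the transition state and a bond order of 0.41 for C9-N6. Expressed as progress, C4-C9 has made 20% of its change in bond order, and C9-N6 has made 56% of its change in bond order. The sequence is stated plainly by the calculation: along the path C4-C9 lags behind C9-N6, and the path runs in one stage. The bonds that only change their order stand at a bond order of 1.17 for C4-C5 at the transition state and a bond order of 1.57 for C5-O3. For the pair that forms and breaks, the two forming and breaking bonds have made 38% of their change in bond order on average. As to the position of the saddle point along the path, the blind forecast that the transition state would be early holds: this is an early transition state.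

The energies remain, and they too need a convention: unless something else is named, an energy here is an electronic energy at ωB97M-V/def2-TZVP on geometries from B3LYP-D3(BJ)/def2-SVP in the gas phase, and a barrier is counted from the minimum at the reactant end of the path. Between reactant and product the computed path has a reaction energy of -36.3 kcal/mol in electronic energy between the minima at the two ends of the path at ωB97M-V/def2-TZVP//B3LYP-D3(BJ)/def2-SVP in the gas phase. Two other functionals were applied to the same geometries, giving a barrier in electronic energy above the minimum at the reactant end of the path at B3LYP-D3(BJ)/def2-SVP in the gas phase that comes to 26.0 kcal/mol in one case. The other yields a barrier in electronic energy above the minimum at the reactant end of the path at M06-2X/def2-TZVP//B3LYP-D3(BJ)/def2-SVP in the gas phase that comes to 27.1 kcal/mol. The reference treatment arrives at a barrier in electronic energy above the minimum at the reactant end of the path at ωB97M-V/def2-TZVP//B3LYP-D3(BJ)/def2-SVP in the gas phase that comes to 24.8 kcal/mol. The blind forecast of 20.0 kcal/mol for the barrier in electronic energy above the minimum at the reactant end of the path at ωB97M-V/def2-TZVP//B3LYP-D3(BJ)/def2-SVP in the gas phase was 4.8 kcal/mol too low.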